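On seeing the structures, the forecaster pictured a four-centre fragmentation with all the changes made in one motion. The reactant `C[CH:8](C)[CH2:4][CH:3](N)[OH:5]` carries a hydroxyl group and an amino group on C3, a methylene C4 next to it, and beyond that C8 with its two methyl groups. The products are `N[CH:3]=[CH2:4]` and `C[CH:8](C)[OH:5]`. Read off the drawn structures, C8-O5 forms, C8-C4 breaks, C3-O5 breaks, and C3-C4 rises to a double bond. The four reacting atoms C3, C4, C8 and O5 close a ring of four atoms at the transition state.

The forecaster reasoned that a four-membered arrangement of this kind would offer poor orbital overlap, so the barrier should be large. It reasoned that the amino group would feed electron density toward C3, and that this should let the departing oxygen take on negative charge. The forecaster thought that C8 could tolerate positive charge, and it thought the oxygen would arrive there as an incipient hydroxide. To the forecaster the transition state should be a tight, polarised ion pair inside the ring, which would soften the barrier somewhat. The forecaster argued that giving up a carbon-carbon single bond for an enamine double bond would nonetheless keep the cost large. The forming and the breaking bond at C8 were expected to be about equally developed at the saddle point, with stretched distances to suit. The forecaster assumed that the bonds exchanged would leave the reaction close to thermoneutral, so the transition state should be central.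

Now the calculated geometry. For the three bonds that form or break, the calculation gives 2.26 Å for C8-O5 and 2.37 Å for C8-C4 and 2.24 Å for C3-O5 at the transition state. On the electronic description, charges are IAO charges and bond orders are Wiberg bond orders in the IAO basis, at B3LYP-D3(BJ)/def2-SVP on the data set's geometries. The calculation gives a C8-O5 bond order of 0.36 at the transition state, a C8-C4 bond order of 0.38 and a C3-O5 bond order of 0.20. For the bond between the two carbons of the enamine it gives a C3-C4 bond order of 1.47. On how far each has come: C8-O5 has made 38% of its change in bond order, and C8-C4 has made 62% of its change in bond order. For the bond from C3 to oxygen, C3-O5 has made 79% of its change in bond order. Averaged over the ring, the three forming and breaking bonds have made 59% of their change in bond order on average. The charges bear on the ion-pair picture: the calculation gives O5 with a charge of -0.80 e and C8 with a charge of 0.09 e. On the remaining two ring atoms it gives C3 with a charge of 0.11 e and C4 with a charge of -0.38 e.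

The question of height comes next, and a convention is needed: unless something else is named, an energy here is an electronic energy at B3LYP-D3/TZVP in the gas phase, and a barrier is counted from the reactant as the data set optimised it on its own. The RGD1 data set reports no path followed from this saddle point at a DFT level; it assigned the saddle point to this reaction with a trained classifier; the energies, at B3LYP-D3/TZVP, are the set's own, and the bond orders and charges are ours, at B3LYP-D3(BJ)/def2-SVP on the set's geometries. The calculation gives a barrier of 100.2 kcal/mol in electronic energy at B3LYP-D3/TZVP in the gas phase (above the reactant as the data set optimised it on its own). Between the two sides it gives a 20.3 kcal/mol reaction energy in electronic energy at B3LYP-D3/TZVP in the gas phase (between the molecules of the two sides, each as the data set optimised it on its own). At this level the calculation puts the reaction further uphill than the forecaster's guess of close to thermoneutral. For the back reaction, enamine and alcohol recombining, it gives a reverse barrier in electronic energy at B3LYP-D3/TZVP in the gas phase (above the separate products, each as the data set optimised it on its own) that comes to 79.9 kcal/mol.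

The verdicts can be taken item by item. On the barrier: the blind forecast of 58.0 kcal/mol for the barrier in electronic energy at B3LYP-D3/TZVP in the gas phase (above the reactant as the data set optimised it on its own) lies 42.2 kcal/mol under the calculated value. On the carbon-oxygen distance at C8: the blind forecast of 2.00 Å for C8-O5 at the transition state is 0.26 Å shorter than the calculated value. On the carbon-carbon distance at C8: the forecast of 2.10 Å for C8-C4 is 0.27 Å shorter than the calculated value. On the position of the saddle point: the blind forecast that the transition state would be central holds: the saddle point is central.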